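The question: for the step `Fc1ccc([N:9]=[N+:1]=[N-:5])cc1.CCOC[C:8]#[CH:3]>>CCOC[c:8]1[n:9](-c2ccc(F)cc2)[n:1][n:5][cH:3]1`, how far does the barrier differ from one level of theory to another when the structures stay the same?

The bonds to be made are N9-C8 and N5-C3, and no bond is broken outright: every atom of both molecules stays in the product. N9 is the azide nitrogen that carries the fluorinated benzene ring, N5 is the terminal nitrogen of the azide chain, and N1 stands between them. C8 is the alkyne carbon that carries the ethoxymethyl group, and C3 is the alkyne carbon that carries hydrogen. In the azide as drawn, N1 and N5 are joined by a double bond; in the product they are neighbours in a ring. In the alkyne as drawn, C8 and C3 share a triple bond, and in the product they too are neighbours in that ring. Closing N9-C8 and N5-C3 gives a five-membered ring of N9, N1, N5, C3 and C8, with the benzene ring on N9 and the ethoxymethyl group on C8.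

As drawn, from left to right, this step is a 1,3-dipolar cycloaddition of an azide to an alkyne.

The saddle point between these two sides and the minima on both sides were optimised at B3LYP-D3(BJ)/def2-SVP. Each further level in this answer is a single point on those geometries: M06-2X/6-311+G(d,p), then ωB97M-V/def2-TZVP, then ωB97X-D/6-311+G(d,p). Three questions are open. What does each single point do to the barrier, and in which direction? How high does the barrier stand at each level? What energy separates the two sides of the reaction at each level? The answer takes them in that sequence, one level after another.

The setting, unless another is named: electronic energy, B3LYP-D3(BJ)/def2-SVP, the gas phase, with a barrier measured from the separated molecules.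

Take the shifts in the order just named. In the calculation, in electronic energy in the gas phase, the change from B3LYP-D3(BJ)/def2-SVP to M06-2X/6-311+G(d,p)//B3LYP-D3(BJ)/def2-SVP raises the barrier, counted from the separated molecules, by 6.8 kcal/mol. The second single point has its own shift: in electronic energy in the gas phase, the change from B3LYP-D3(BJ)/def2-SVP to ωB97M-V/def2-TZVP//B3LYP-D3(BJ)/def2-SVP raises the barrier, counted from the separated molecules, by 7.2 kcal/mol. The third single point, on the same structures, completes the series: in electronic energy in the gas phase, the change from B3LYP-D3(BJ)/def2-SVP to ωB97X-D/6-311+G(d,p)//B3LYP-D3(BJ)/def2-SVP raises the barrier, counted from the separated molecules, by 6.1 kcal/mol.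

How high, then, is the barrier at each level? One set of structures, the saddle point and the minima on both sides as optimised at B3LYP-D3(BJ)/def2-SVP, gives a barrier in electronic energy above the separated molecules in the gas phase of 12.0 kcal/mol at B3LYP-D3(BJ)/def2-SVP, 18.8 kcal/mol at M06-2X/6-311+G(d,p), 19.2 kcal/mol at ωB97M-V/def2-TZVP and 18.1 kcal/mol at ωB97X-D/6-311+G(d,p).

The remaining question concerns the two sides of the reaction. The calculation arrives at a reaction energy of -74.9 kcal/mol in electronic energy between the separate, relaxed molecules of the two sides at B3LYP-D3(BJ)/def2-SVP in the gas phase. The first single point yields a reaction energy of -73.5 kcal/mol in electronic energy between the separate, relaxed molecules of the two sides at M06-2X/6-311+G(d,p)//B3LYP-D3(BJ)/def2-SVP in the gas phase. The second single point comes to a reaction energy of -74.3 kcal/mol in electronic energy between the separate, relaxed molecules of the two sides at ωB97M-V/def2-TZVP//B3LYP-D3(BJ)/def2-SVP in the gas phase. The third single point, which ends the series, gives a reaction energy of -75.8 kcal/mol in electronic energy between the separate, relaxed molecules of the two sides at ωB97X-D/6-311+G(d,p)//B3LYP-D3(BJ)/def2-SVP in the gas phase.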